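Both starting materials are allyl vinyl ethers, `FC(F)(F)[C@@H:4]([O:2][CH:3]=[CH2:8])[CH:9]=[CH2:7]` and `c1ccc([C@@H:4]([O:2][CH:3]=[CH2:8])[CH:9]=[CH2:7])cc1`. The reacting atoms are the same six in each. C8-C7 forms and O2-C4 breaks, through a six-membered chair. The one change is the group on C4, the carbon that carries the ether oxygen: a trifluoromethyl group in one member, a phenyl group in the other. That group sits directly on an atom that gives up a bond, and the same atom ends up in the new double bond of the products `O=CCC/C=C/C(F)(F)F` and `O=CCC/C=C/c1ccccc1`.

From the structures alone, the forecaster reasoned that the carbon-oxygen bond would be further gone at the transition state than the new carbon-carbon bond would be made. It reasoned that this should leave C4 short of electron density. The forecaster argued that a phenyl group could feed density into that centre and would begin to conjugate with the emerging double bond. The trifluoromethyl group was expected to pull density away and to offer no conjugation. The forecaster therefore expected a clearly lower barrier for the phenyl member.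

For the energies, the level is M06-2X/def2-TZVP//B3LYP-D3(BJ)/def2-SVP in the gas phase and the energies are given in electronic energy, unless something else is named; a barrier is counted from the reactant at its lowest located minimum. At this level of theory the barrier of the trifluoromethyl member and that of the phenyl member lie 0.9 kcal/mol apart, which counts as about the same. On the order of the two barriers: the forecast that the phenyl member would have the lower barrier does not hold: the barrier for the phenyl member, 31.5 kcal/mol, and that for the trifluoromethyl member, 32.5 kcal/mol, are about the same. On the size of the gap: the forecast of 4.0 kcal/mol for the gap by which the phenyl member would lie below the other came out 3.1 kcal/mol too large.

Now the two transition states. The group stands on C4. O2-C4 is the bond to ask about at the start. For what comes next, by bond order is meant the Wiberg bond order in the IAO basis, at B3LYP-D3(BJ)/def2-SVP. The calculation gives that the share of its change in bond order that O2-C4 has made at the transition state of the phenyl member, 57%, and that at the transition state of the trifluoromethyl member, 53%, are about the same, and in length O2-C4 at the transition state of the phenyl member, 1.96 Å, is longer than that bond at the transition state of the trifluoromethyl member, 1.89 Å. Then the new bond at the other end of the ring: the share of its change in bond order that C8-C7 has made at the transition state of the phenyl member, 24%, is smaller than that at the transition state of the trifluoromethyl member, 31%, and C8-C7 at the transition state of the phenyl member, 2.50 Å, is longer than that bond at the transition state of the trifluoromethyl member, 2.35 Å. Within each member, at the transition state of the trifluoromethyl member, O2-C4 is further along than C8-C7, and O2-C4 is further along than C8-C7 at the transition state of the phenyl member. Along the path, the calculation finds that the transition state is central in both members. As for where the step ends, the reaction energy in electronic energy between the separate, relaxed molecules of the two sides at M06-2X/def2-TZVP//B3LYP-D3(BJ)/def2-SVP in the gas phase for the phenyl member, -18.1 kcal/mol, and that for the trifluoromethyl member, -18.9 kcal/mol, are about the same. At the geometry's own level the calculation gives that the barrier in electronic energy above the reactant at its lowest located minimum at B3LYP-D3(BJ)/def2-SVP in the gas phase for the trifluoromethyl member, 26.7 kcal/mol, is higher than that for the phenyl member, 24.5 kcal/mol.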